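The forecaster saw the structures, the changing bonds, the level, the medium and the question. It saw no number of the calculation. The drawn reaction is `[O:6]([C:5](C)([CH3:1])C)[C:4](N1[C@H]2C[C@@H]1CN(c1ncnc3sc(-c4ccccc4)cc13)C2)=[O:3]>>C[C:5](=[CH2:1])C.c1(-c2ccccc2)sc2ncnc(c2c1)N1C[C@H]2C[C@H](N2[C:4](=[O:6])[OH:3])C1`.

As drawn, the step is a loss of isobutene from a tert-butyl carbamate.

What do the structures show? In the reactant, C5 bears two methyl groups and the methyl carbon C1, and it is bonded to O6. O6 is bonded to the carbonyl carbon C4, which carries O3 as its double-bonded oxygen. Between the two sides O3-H1 forms, while C5-O6 and C1-H1 break. C4-O3 falls to a single bond, and O6-C4 and C5-C1 each rise to a double bond.

How high should the barrier be? The forecaster pictured a polar saddle point. It expected the tert-butyl fragment to look like a tertiary carbocation beside a developing carbamate anion. The forecaster reasoned that the three carbon substituents at C5 should stabilise that charge. It argued that donation from the ring nitrogen should make O3 more basic and bring the barrier somewhat below that of a simple tert-butyl ester. The forecaster thought that this nitrogen should donate less well in its bridged four-membered ring. That should take back a little of the benefit. The distant thienopyrimidine and phenyl groups should have almost no effect. The forecaster reasoned that the gas phase would offer no stabilisation of the separated charge. It thought the loss of zero-point energy in the transferring carbon-hydrogen stretch should lower the barrier slightly. It expected the saddle point to cost little entropy.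

And the hydrogen? The forecaster expected H1 to sit between C1 and O3 in the transition structure, with the two distances close to each other. It reasoned that the methyl group beside the cation-like centre should be quite acidic and that O3 should be a strong acceptor.

Now the calculation. OrbMol v2 (a neural network potential) gave both geometries and energies. The potential aims to copy ωB97M-V/def2-TZVPD. The electronic energies were corrected by a small network taught on like steps at the potential's target DFT level. Counting starts at the minimum at the start of the path, with gas-phase free energy (1 atm, 298 K, low modes treated after Grimme). The step comes with a 7.6 kcal/mol reaction energy between the minima at either end, with the products still together as one complex.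

How high does the barrier lie? This step has a barrier that comes to 35.5 kcal/mol. The blind guess of 37.0 kcal/mol for the barrier ended up 1.5 kcal/mol too high. The barrier comes from one starting conformer.

What does the saddle point look like around O6? In the reactant the optimised structure shows C5-O6 of length 1.47 Å at the reactant end, and the saddle point has a C5-O6 distance of 2.18 Å at the transition state. GFN2-xTB supplied the bond orders, of Wiberg's kind. The heavy atoms show a bond order of 0.21 for C5-O6 at the transition state beside a bond order of 1.36 for C5-C1. The carbamate carbon carries a bond order of 1.36 for C4-O3 and a bond order of 1.43 for O6-C4.

Where does H1 stand on the carbon side? The reactant has a C1-H1 length of 1.09 Å at the path's start. Beside it stand a bond order of 0.54 for C1-H1 in the transition structure and C1-H1 measuring 1.25 Å at the saddle point. The guess of 1.30 Å for C1-H1 proved 0.05 Å too long.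

And on the oxygen side? The product has O3-H1 at 0.98 Å at the product end of the path. The saddle point carries a bond order of 0.28 for O3-H1 at the transition state and O3-H1 measuring 1.41 Å in the transition state. The guess of 1.33 Å for O3-H1 proved 0.08 Å too short. The thermal terms come from the potential without the correction.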